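`C[Si:9](C)(C)[CH2:1][C:8](C1OCCO1)=[O:4]>>C[Si:9](C)(C)[O:4][C:8](C1OCCO1)=[CH2:1]`

`C[Si:9](C)(C)[CH2:1][C:8](C1CC1)=[O:4]>>C[Si:9](C)(C)[O:4][C:8](C1CC1)=[CH2:1]`

Read from left to right, both reactions drawn here are of one class: each is a 1,3-shift of a silyl group from carbon to oxygen.

What stays the same in the 1,3-dioxolan-2-yl member and the cyclopropyl member is the core: a ketone whose carbonyl carbon C8 holds the oxygen O4 and is joined to the methylene carbon C1, and C1 holds the silicon atom Si9 with its three methyl groups. The same bonds change in both. Si9-C1 breaks and Si9-O4 forms, so the silyl group moves from carbon to oxygen. In the same step C8-O4 drops to a single bond and C1-C8 rises to a double bond.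

The one group that differs stands on C8. In the 1,3-dioxolan-2-yl member it is a saturated five-membered ring of three carbons and two oxygens, bonded to C8 through the carbon between the two ring oxygens. In the cyclopropyl member it is a three-membered ring of carbon atoms, bonded to C8 through one ring carbon. C8 makes and breaks no bond to silicon; it is the direct neighbour of C1 and of O4, the two atoms that do. The group sits one atom away from each of them. Each product is a silyl enol ether: O4 holds the trimethylsilyl group, C8 holds O4 and the unchanged group, and C1 is a terminal methylene.

Both kinds of energy are computed on one set of geometries, optimised at B3LYP-D3(BJ)/def2-SVP, with the harmonic frequencies from there; a gap is called only where it is larger than 1.0 kcal/mol; the numbers compared are barriers at B3LYP-D3(BJ)/def2-SVP in the gas phase; for either member a barrier is the height above the reactant at its lowest located minimum; the free energies are for 298.15 K, each molecule taken as an ideal gas at 1 atm.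

In electronic energy the barrier is 37.2 kcal/mol for the 1,3-dioxolan-2-yl member and 34.1 kcal/mol for the cyclopropyl member: the two lie 3.1 kcal/mol apart, and the cyclopropyl member has the lower barrier.

For the 1,3-dioxolan-2-yl member the barrier in free energy is 36.1 kcal/mol, for the cyclopropyl member it is 34.3 kcal/mol, a gap of 1.8 kcal/mol with the cyclopropyl member as the lower.

The change from electronic energy to free energy moves the 1,3-dioxolan-2-yl member's barrier by -1.1 kcal/mol and the cyclopropyl member's by +0.2 kcal/mol; taken as the cyclopropyl member's barrier less the 1,3-dioxolan-2-yl member's, the gap is -3.1 kcal/mol in electronic energy and -1.8 kcal/mol in free energy, a move of 1.3 kcal/mol.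

With 196 pairs of 185 reactions of this class counted, 0.4 kcal/mol is the median size of a barrier's move and 0.5 kcal/mol that of a gap's; eight of ten gaps move by 0.9 kcal/mol or less; among the 127 pairs with a called gap in electronic energy the order is the same in free energy for 105, the other way round for none and too close to call for 22; the count takes in this pair too.

For a further pair of this class, the gap in electronic energy carries over to free energy as it is, within 0.9 kcal/mol in eight cases of ten; a barrier by itself moves by 0.4 kcal/mol in the median, no further than a gap (0.5 kcal/mol); what is counted is what the change of the kind of energy does to a pair's gap, not the error of the harmonic treatment.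

With 1.3 kcal/mol, the move of this pair's gap lies beyond the allowance of 0.9 kcal/mol; the cyclopropyl member has the lower barrier in electronic energy and in free energy alike: the order holds.

How often such an estimate holds was counted on some computed cases of the class; for further cases it may hold less often.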